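The reaction as drawn is `CCC(=O)[C@H:2]1[CH:7]=[CH:9][O:5]1>>CCC(=O)/[CH:2]=[CH:7]/[CH:9]=[O:5]`. The step drawn here, read from left to right, is a four-electron ring opening of a 2H-oxete. In the reactant, C2 is the saturated ring carbon: it bears one hydrogen and a propanoyl group, whose carbonyl carbon is bonded directly to C2, and it is a stereocentre as drawn. O5 is bonded to C2 and to C9, while C7 and C9, each with one hydrogen, share the double bond of the four-membered ring. O5-C2 breaks, leaving an open chain. C7-C2 rises to a double bond, drawn trans, with the ketone carbonyl carbon and C9 on opposite sides. C9-C7 drops to a single bond. O5-C9 rises to a double bond, the carbonyl of an aldehyde at C9. C2 is no longer a stereocentre. No structure was relaxed in a solvent model: each such model acts on the gas-phase geometries as they are; every barrier is taken from the reactant at its lowest located minimum; the level is B3LYP-D3(BJ)/def2-SVP throughout, and the kind of energy is electronic. For this step a barrier of 26.3 kcal/mol in the gas phase stands beside one of 26.1 kcal/mol in a conductor-like polarizable continuum model of toluene; the shift with the change of medium is -0.2 kcal/mol. With 318 steps of this class counted, the shift of the barrier has -0.9 kcal/mol as its median and -1.3 kcal/mol to -0.4 kcal/mol as the span of eight in ten; this step is one of the counted; it lies above that span. Where a further step of this class comes in, to get the barrier in the conductor-like model of toluene, take 0.9 kcal/mol off the one in the gas phase, plus or minus 0.5 kcal/mol (so far does the span reach from its median); the margin tells how well the one medium's barrier can stand in for the other's, nothing on the continuum model's accuracy; at 0.5 kcal/mol the margin is over half of the median's 0.9 kcal/mol: the rule says which way the barrier shifts rather than how far. For the step at hand, 26.3 kcal/mol less 0.9 kcal/mol gives 25.4 kcal/mol; the calculation in the conductor-like model of toluene gives 26.1 kcal/mol, a distance of 0.7 kcal/mol, outside the margin; without the 0.9 kcal/mol of the rule the gap is 0.2 kcal/mol, the smaller of the two: here the 0.9 kcal/mol takes the estimate further off.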